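We begin with the groups around the reacting atoms in `C[C:6]1=[CH:2][CH2:11][CH:4]=[C:10](c2cccc(Cl)c2)[CH2:8]1>>C[c:6]1[cH:2][cH:11][cH:4][c:10](-c2cccc(Cl)c2)[cH:8]1.[H][H]`. C8 carries H8 and stands between C6, which bears the methyl group, and C10, which bears the chlorophenyl group. C11 carries H11 and stands between C2 and C4, and each of those two carbons bears one hydrogen and no substituent. As drawn, C8 and C11 lie across the ring from each other, with C2 and C6 on one side and C4 and C10 on the other. Two bonds must break, C8-H8 and C11-H11, and H11-H8 must form. As drawn, from left to right, this step is a loss of dihydrogen from a cyclohexa-1,4-diene to an arene.

Let us hear the forecaster, who had only the structures. The forecaster pictured the two hydrogens reaching bonding distance while still attached to carbons held apart by the ring. The forecaster reasoned that this demand would set the height of the barrier. The forecaster judged the methyl and aryl groups too remote to take part. It expected the barrier to stay close to that of the parent diene. For the reaction energy, the forecaster argued that forming the arene ring would be paid for by trading two carbon-hydrogen bonds for one hydrogen-hydrogen bond. It thought the two terms would nearly cancel, and that the conjugation gained by the aryl group would leave the step slightly downhill.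

Now we want energies, and we fix our terms: the level is ωB97M-V/def2-TZVP//B3LYP-D3(BJ)/def2-SVP in the gas phase and the energies are given in electronic energy, unless something else is named; a barrier is counted from the minimum at the reactant end of the path. For our step the calculation gives a barrier of 50.1 kcal/mol in electronic energy above the minimum at the reactant end of the path at ωB97M-V/def2-TZVP//B3LYP-D3(BJ)/def2-SVP in the gas phase. The blind forecast of 45.0 kcal/mol for the barrier in electronic energy above the minimum at the reactant end of the path at ωB97M-V/def2-TZVP//B3LYP-D3(BJ)/def2-SVP in the gas phase came out 5.1 kcal/mol too low.

We stay at the same saddle point and go through the other kinds of energy, one at a time. Bringing in zero-point energy, we write a barrier of 45.4 kcal/mol in electronic energy with zero-point energy above the minimum at the reactant end of the path at ωB97M-V/def2-TZVP//B3LYP-D3(BJ)/def2-SVP in the gas phase. With enthalpy, the board shows a barrier of 45.0 kcal/mol in enthalpy above the minimum at the reactant end of the path at ωB97M-V/def2-TZVP//B3LYP-D3(BJ)/def2-SVP in the gas phase. Free energy comes next, and here we write a barrier of 46.0 kcal/mol in free energy (harmonic, 1 atm) above the minimum at the reactant end of the path at ωB97M-V/def2-TZVP//B3LYP-D3(BJ)/def2-SVP in the gas phase. The treatment of low modes after Grimme gives each vibration an entropy between that of a harmonic oscillator and that of a free rotor, the softer the vibration the closer to the rotor, while zero-point energy and enthalpy stay harmonic. That treatment brings us to a barrier of 45.9 kcal/mol in free energy (low modes after Grimme, 1 atm) above the minimum at the reactant end of the path at ωB97M-V/def2-TZVP//B3LYP-D3(BJ)/def2-SVP in the gas phase. Changing the standard state, we arrive at a barrier of 45.9 kcal/mol in free energy (low modes after Grimme, 1 M) above the minimum at the reactant end of the path at ωB97M-V/def2-TZVP//B3LYP-D3(BJ)/def2-SVP in the gas phase. The harmonic counterpart in that standard state is a barrier of 46.0 kcal/mol in free energy (harmonic, 1 M) above the minimum at the reactant end of the path at ωB97M-V/def2-TZVP//B3LYP-D3(BJ)/def2-SVP in the gas phase.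

Where does the step lead? Our board carries a reaction energy of -1.6 kcal/mol in electronic energy between the minima at the two ends of the path at B3LYP-D3(BJ)/def2-SVP in the gas phase. The calculation arrives at a reaction energy of 0.7 kcal/mol in electronic energy between the minima at the two ends of the path at ωB97M-V/def2-TZVP//B3LYP-D3(BJ)/def2-SVP in the gas phase. The blind forecast of -2.0 kcal/mol for the reaction energy in electronic energy between the minima at the two ends of the path at ωB97M-V/def2-TZVP//B3LYP-D3(BJ)/def2-SVP in the gas phase came out 2.7 kcal/mol too low.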